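`C[CH2:7][C@@H:6](O)[NH:8]O`

Four atoms make up the ring in which the bonds change: C6, C7, H8 and N8. Here is the reaction as drawn: `C[CH2:7][C@@H:6](O)[NH:8]O>>O/[N:8]=[CH:6]\O.C[CH3:7]`. The left side has one molecule and the right side has two, so it pays to count neighbours on the drawing. C6 starts with four: its hydrogen, a hydroxyl group, N8 and C7, the methylene carbon of the ethyl group. N8 starts with three: C6, H8 and a hydroxyl group of its own.

On the right side, C6 has three neighbours left, in `O/[CH:6]=[N:8]\O`: its hydrogen, its hydroxyl group and N8. N8 has two, C6 and its oxygen. Two bonds break, N8-H8 and C6-C7. One bond forms, C7-H8. C6-N8 rises to a double bond. So H8 passes from N8 to C7, and C7 leaves C6 with its methyl group as `CC`. The rest of the drawing comes through as it stands, with both hydroxyl groups in place.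

Two conventions cover everything that comes next. Energies are given in electronic energy at B3LYP-D3(BJ)/def2-SVP in the gas phase, unless something else is named, and a barrier is counted from the minimum at the reactant end of the path. Charges are IAO charges and bond orders are Wiberg bond orders in the IAO basis.

Now follow the atoms along the path. Keep an eye on H8, on N8 and C7, the two atoms it passes between, and on C6-C7, the bond that holds the ethyl group to the rest of the molecule. 27% into the stretch of the path in which the bonds change, the electronic energy at B3LYP-D3(BJ)/def2-SVP in the gas phase stands at 52.9 kcal/mol above the minimum at the reactant end of the path; C7-H8 is 2.00 Å long (bond order 0.02), N8-H8 is 1.03 Å long (0.84), C6-C7 is 2.08 Å long (0.75).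

Where does the transition state lie? The transition state lies at 55% of the stretch of the path in which the bonds change. How high is that point? For this ring of four atoms the calculation gives a barrier of 87.3 kcal/mol in electronic energy above the minimum at the reactant end of the path at B3LYP-D3(BJ)/def2-SVP in the gas phase. Alongside it stands a barrier of 91.4 kcal/mol in electronic energy above the minimum at the reactant end of the path at ωB97M-V/def2-TZVP//B3LYP-D3(BJ)/def2-SVP in the gas phase.

How much of the bond change is done at that point? The three forming and breaking bonds have made 52% of their change in bond order at the transition state, on average: by that measure (under 40% early, over 60% late) it is central; where it lies on the way, in per cent of the stretch, is another measure. Along the path the bonds change in one stage.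

And what do C7-H8, N8-H8 and C6-C7 look like on the other side of the transition state? 73% into the stretch of the path in which the bonds change, the electronic energy at B3LYP-D3(BJ)/def2-SVP in the gas phase stands at 63.5 kcal/mol above the minimum at the reactant end of the path; C7-H8 is 1.14 Å long (bond order 0.70), N8-H8 is 1.67 Å long (0.04), C6-C7 is 2.18 Å long (0.09).

At 73% of that stretch the path is not yet at its end: the energy there lies 65.7 kcal/mol above the minimum at the product end of the path. The whole step has a reaction energy of -2.2 kcal/mol in electronic energy between the minima at the two ends of the path at B3LYP-D3(BJ)/def2-SVP in the gas phase.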